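`C[N:5]([CH:3]=[O:9])[Si:1](C)(C)C>>C/[N:5]=[CH:3]/[O:9][Si:1](C)(C)C`

`CCC[C:3](=[O:9])[N:5](C)[Si:1](C)(C)C>>CCC/[C:3]([O:9][Si:1](C)(C)C)=[N:5]\C`

The two reactions drawn here belong to one class: read from left to right, each is a 1,3-shift of a silyl group from nitrogen to oxygen.

The single change between the two structures is the group on C3: the hydrogen member has a hydrogen atom there, and the propyl member has a straight propyl chain, joined through its terminal carbon. The rest of the two reactants is the same. Each reactant is an amide, with C3 as the carbonyl carbon, double-bonded to O9 and single-bonded to N5. N5 carries a methyl group and a trimethylsilyl group, whose silicon is Si1. The hydrogen member starts from a formamide, the propyl member from a butanamide. In both reactions the Si1-O9 bond forms and the Si1-N5 bond breaks. The N5-C3 bond rises to a double bond, and the C3-O9 bond drops to a single bond. The varied group stands directly on C3, the atom between N5 and O9. C3 keeps the same three neighbours while two of its bonds change order, and the varied group is bonded to neither N5, O9 nor Si1. Each product is a trimethylsilyl imidate, with the methyl group still on N5 and the varied group still on C3.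

Both kinds of energy are computed on one set of geometries, optimised at B3LYP-D3(BJ)/def2-SVP, with the harmonic frequencies from there; a barrier means, for both members, the height above the reactant at its lowest located minimum; all barriers here come from one level, B3LYP-D3(BJ)/def2-SVP, in the gas phase; gaps of 1.0 kcal/mol or less are left uncalled; to get the zero-point-corrected energy, the harmonic vibrations' zero-point energy is added to the electronic energy. The hydrogen member's barrier stands at 21.4 kcal/mol and the propyl member's at 17.8 kcal/mol in electronic energy, a gap of 3.6 kcal/mol with the propyl member as the lower. The hydrogen member comes to a barrier of 20.8 kcal/mol in the zero-point-corrected energy, the propyl member to one of 17.1 kcal/mol, a gap of 3.7 kcal/mol with the propyl member as the lower. The change from electronic energy to the zero-point-corrected energy moves the hydrogen member's barrier by -0.6 kcal/mol and the propyl member's by -0.7 kcal/mol; taken as the propyl member's barrier less the hydrogen member's, the gap is -3.6 kcal/mol in electronic energy and -3.7 kcal/mol in the zero-point-corrected energy, a move of 0.1 kcal/mol. With 244 pairs of 171 reactions of this class counted, 0.5 kcal/mol is the median size of a barrier's move and 0.2 kcal/mol that of a gap's; eight of ten gaps move by 0.3 kcal/mol or less; counted over the 162 pairs whose gap is called in electronic energy: the same order in the zero-point-corrected energy in 151, the other order in none, too close to call in 11; this pair is among those counted. Should a further pair of this class come up, carry the gap over from electronic energy to the zero-point-corrected energy unchanged and allow 0.3 kcal/mol, which covers eight cases of ten; against a gap's 0.2 kcal/mol, a barrier's own median move is 0.5 kcal/mol: twice as much or more; how true the harmonic treatment is lies outside these numbers. Worked on this pair: a move of 0.1 kcal/mol, within the allowance of 0.3 kcal/mol; the propyl member has the lower barrier in electronic energy and in the zero-point-corrected energy alike: the order holds.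

How often such an estimate holds was counted on some computed cases of the class; for further cases it may hold less often.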